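Question: in the step `Fc1cc(F)cc([C:7]#[N+:1][S-:5])c1.C[C:4]#[C:6]Br>>C[c:4]1[s:5][n:1][c:7](-c2cc(F)cc(F)c2)[c:6]1Br`, which bonds change at which atoms, and how high is its barrier?

Answer: the structures are read from the substituents inward. The partner `Fc1cc(F)cc([C:7]#[N+:1][S-:5])c1` holds a chain of three atoms, C7, N1 and S5. C7 carries a difluorophenyl group, whose two fluorine atoms both stand meta to the ring carbon attached to C7. N1 stands in the middle of the chain and carries a formal positive charge. S5 stands at the end of the chain, carries a formal negative charge and bears no substituent. C7 and N1 are joined by a triple bond as drawn, and N1 and S5 by a single bond.

The other partner, `C[C:4]#[C:6]Br`, has a triple bond between C4 and C6. C4 carries a methyl group and C6 carries a bromine atom, and neither of these two carbons bears hydrogen. The two ends of the triple bond therefore carry different groups, and the two ends of the chain are different atoms, so two pairings can be drawn for closing a ring.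

The product `C[c:4]1[s:5][n:1][c:7](-c2cc(F)cc(F)c2)[c:6]1Br` shows which pairing this step takes: C7 is bonded to C6, and S5 is bonded to C4. The bromine atom thus stands on the ring carbon next to the carbon with the difluorophenyl group, and the methyl group stands on the ring carbon next to sulfur. The product ring has five atoms: one sulfur, one nitrogen and three carbons. Every atom of both partners is found in the product, and the bond between nitrogen and sulfur is present on both sides of the arrow.

No structure was relaxed in a solvent: each number there rests on single points at the gas-phase geometries and is set against the gas phase; energies are electronic, at B3LYP-D3(BJ)/def2-SVP, the barrier counted from the complex of the two partners; 0.5 kcal/mol or less counts as about the same.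

For this step the calculation gives a barrier of 16.9 kcal/mol in the gas phase.

The conductor-like model raises the barrier by 1.0 kcal/mol in acetonitrile and raises it by 0.5 kcal/mol in toluene: the second counts as about the same as in the gas phase.

SMD raises the barrier by 0.9 kcal/mol in acetonitrile and raises it by 0.5 kcal/mol in toluene: the second counts as about the same as in the gas phase.

The conductor-like model and SMD lie within 0.5 kcal/mol of each other in the barrier, for each solvent.

The charges are IAO charges.

The labelled atoms are C7, N1 and S5 of the three-atom chain and C4 and C6 of the triple bond; C7-C6 and S5-C4 form in the same step, while C7-N1 and C6-C4, both triple bonds as drawn in the partners, stand as ring bonds in the product.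

At the transition state the labelled atoms bear about as much charge, signs aside, as at the reactant end of the path.

In every 100 steps computed alike whose labelled atoms bear about as much charge, signs aside, at the transition state, acetonitrile in the conductor-like model lowers the barrier in 46, raises it in 18 and leaves it about the same in 36: this step belongs to the 18 with the higher barrier; in SMD acetonitrile raises this step's barrier.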